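We start with what is on the board, the difluoromethyl case: `CO[C:5]1=[CH:8][CH:1]=[CH:9]C1.FC(F)C[CH:4]=[O:2]>>CO[C@@:5]12C[C@@H:9]([CH:1]=[CH:8]1)[C@H:4](CC(F)F)[O:2]2`. A methoxy group sits on C5 of the five-membered ring, and C9 at the other end of the diene carries only hydrogen. The aldehyde carbon C4 carries a methylene, and that methylene bears the difluoromethyl group. Now we draw the partner case beside it: `CO[C:5]1=[CH:8][CH:1]=[CH:9]C1.FC[CH:4]=[O:2]>>CO[C@:5]12C[C@H:9]([CH:1]=[CH:8]1)[C@@H:4](CF)[O:2]2`. Here the methylene on C4 bears a single fluorine. That is the one change, and it sits next to C4, an atom that gains a bond. Two bonds form, C9-C4 and C5-O2. On the drawing, C4-O2, C5-C8 and C1-C9 drop to single bonds and C1-C8 rises to a double bond.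

From the structures alone, what should the change do to the barrier? The forecaster reasoned that the barrier would hang on how low the empty orbital of the aldehyde would lie. It reasoned that a fluorine on the carbon attached to C4 would pull on C4 through one bond and would make C4 more electrophilic. Two fluorines one carbon farther off should pull harder in total, but the forecaster thought the extra bond would weaken that effect strongly. The forecaster expected the fluoro member to have the lower barrier, and it guessed a definite gap between the two.

We fix the convention for the whole board: unless something else is named, barriers are counted from the separated molecules and given in electronic energy, in the gas phase, at ωB97M-V/def2-TZVP//B3LYP-D3(BJ)/def2-SVP. As to the ordering of the two members, the blind forecast that the fluoro member would have the lower barrier holds: the barrier in electronic energy above the separated molecules at ωB97M-V/def2-TZVP//B3LYP-D3(BJ)/def2-SVP in the gas phase for the fluoro member, 11.5 kcal/mol, is lower than that for the difluoromethyl member, 14.2 kcal/mol. The blind forecast of 1.5 kcal/mol for the gap by which the fluoro member would lie below the other, both barriers taken in electronic energy above the separated molecules at ωB97M-V/def2-TZVP//B3LYP-D3(BJ)/def2-SVP in the gas phase, came out 1.2 kcal/mol too small, which counts as a hit. Read from the calculation alone, the barrier in electronic energy above the separated molecules at ωB97M-V/def2-TZVP//B3LYP-D3(BJ)/def2-SVP in the gas phase of the difluoromethyl member lies 2.7 kcal/mol above that of the fluoro member.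

Now we stand at each transition state. The difluoromethyl member passes through an exo transition state whose reacting atoms form a ring of six atoms, and the fluoro member passes through an exo transition state whose reacting atoms form a ring of six atoms. The group we changed sits next to C4. The bond to ask about is C9-C4, and then C5-O2. One note on the bonds: the bond orders are of Wiberg's kind, in the IAO basis, at B3LYP-D3(BJ)/def2-SVP. At the transition state of the difluoromethyl member, C5-O2 is less advanced than C9-C4. At the transition state of the fluoro member, C5-O2 is less advanced than C9-C4. Setting the pair side by side, the two members are about the same in the mean share of their change in bond order that the two forming bonds have made, the share of its change in bond order that C9-C4 has made, the share of its change in bond order that C5-O2 has made and the synchronicity, all at the transition state.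

We go on to the end of the step, where the ring system of the products is closed: The reaction energy in electronic energy between the separate, relaxed molecules of the two sides at ωB97M-V/def2-TZVP//B3LYP-D3(BJ)/def2-SVP in the gas phase for the difluoromethyl member, -15.7 kcal/mol, is higher than that for the fluoro member, -16.8 kcal/mol. On the geometry level, the barrier in electronic energy above the separated molecules at B3LYP-D3(BJ)/def2-SVP in the gas phase for the difluoromethyl member, 9.9 kcal/mol, is higher than that for the fluoro member, 7.4 kcal/mol.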